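What exactly is meant by the barrier of this step, and how high is it?

Start with the reaction as drawn: `CO[C:5](C)=[C:1]=O.C1CC1[CH:2]=[O:9]>>CO[C@@:5]1(C)[C:1](=O)[O:9][C@@H:2]1C1CC1`. On the left, C5 carries a methoxy group and a methyl group and is double-bonded to C1, which also bears a doubly bonded oxygen. C2 is a carbonyl carbon with a hydrogen and a cyclopropyl ring, double-bonded to O9. The product on the right holds a four-membered ring. C5-C2 and C1-O9 form, while C5-C1 and C2-O9 each drop to a single bond.

As drawn, from left to right, this step is a [2+2] cycloaddition of a ketene with a carbonyl compound to a beta-lactone.

The forecaster reasoned that O9 would be only a modest nucleophile toward C1. It expected the ketene to have to twist on the way up. It thought the methoxy group on C5 would leave C1 less electrophilic and raise the barrier somewhat. The forecaster reasoned that trading two pi bonds for two sigma bonds should release energy. It expected the four-membered ring and its quaternary C5 to give back part of that gain.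

Energies are given in electronic energy at ωB97M-V/def2-TZVP//B3LYP-D3(BJ)/def2-SVP in the gas phase, unless something else is named, and a barrier is counted from the separated molecules. The calculation starts us off with a 22.1 kcal/mol barrier in electronic energy above the separated molecules at ωB97M-V/def2-TZVP//B3LYP-D3(BJ)/def2-SVP in the gas phase. The blind forecast of 32.0 kcal/mol for the barrier in electronic energy above the separated molecules at ωB97M-V/def2-TZVP//B3LYP-D3(BJ)/def2-SVP in the gas phase came out 9.9 kcal/mol too high.

That bare figure is only the first rung of a ladder. The next rung is a 22.9 kcal/mol barrier in electronic energy with zero-point energy above the separated molecules at ωB97M-V/def2-TZVP//B3LYP-D3(BJ)/def2-SVP in the gas phase.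

After that comes a 22.3 kcal/mol barrier in enthalpy above the separated molecules at ωB97M-V/def2-TZVP//B3LYP-D3(BJ)/def2-SVP in the gas phase. The enthalpy of activation is the enthalpy difference between the transition state and the reactants. One rung further stands a 35.7 kcal/mol barrier in free energy (harmonic, 1 atm) above the separated molecules at ωB97M-V/def2-TZVP//B3LYP-D3(BJ)/def2-SVP in the gas phase. Two refinements remain, and each can be applied on its own. The first brings a 36.3 kcal/mol barrier in free energy (low modes after Grimme, 1 atm) above the separated molecules at ωB97M-V/def2-TZVP//B3LYP-D3(BJ)/def2-SVP in the gas phase. The second brings a 33.8 kcal/mol barrier in free energy (harmonic, 1 M) above the separated molecules at ωB97M-V/def2-TZVP//B3LYP-D3(BJ)/def2-SVP in the gas phase. The top rung, with both applied, is a 34.4 kcal/mol barrier in free energy (low modes after Grimme, 1 M) above the separated molecules at ωB97M-V/def2-TZVP//B3LYP-D3(BJ)/def2-SVP in the gas phase.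

The partners can also meet and settle first, and the count can start there instead. Asked again from that starting point, the calculation has a 27.5 kcal/mol barrier in electronic energy above the complex of the two partners at ωB97M-V/def2-TZVP//B3LYP-D3(BJ)/def2-SVP in the gas phase. Its counterpart on the upper part of the ladder is a 29.7 kcal/mol barrier in free energy (harmonic, 1 atm) above the complex of the two partners at ωB97M-V/def2-TZVP//B3LYP-D3(BJ)/def2-SVP in the gas phase.

Where does the step lead? Comparing the two sides of the equation, we arrive at a -40.8 kcal/mol reaction energy in electronic energy between the separate, relaxed molecules of the two sides at ωB97M-V/def2-TZVP//B3LYP-D3(BJ)/def2-SVP in the gas phase. On that figure, the blind forecast of -20.0 kcal/mol for the reaction energy in electronic energy between the separate, relaxed molecules of the two sides at ωB97M-V/def2-TZVP//B3LYP-D3(BJ)/def2-SVP in the gas phase came out 20.8 kcal/mol too high. The path itself closes with a -35.5 kcal/mol reaction energy in electronic energy between the minima at the two ends of the path at ωB97M-V/def2-TZVP//B3LYP-D3(BJ)/def2-SVP in the gas phase, and beside it stands a -31.2 kcal/mol reaction energy in electronic energy between the minima at the two ends of the path at B3LYP-D3(BJ)/def2-SVP in the gas phase.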